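`CC(C)/[C:5](C)=[S+:2]/[O-:4].N#C[C:1]#[C:8]C#N`

What happens to the barrier when the isopropyl group on C5 gives way to a cyanomethyl group?

Let us begin with what the drawings show. The isopropyl member starts from `C/[C:5](=[S+:2]\[O-:4])C(C)C`, where C5 carries a methyl group and an isopropyl group and is double-bonded to S2, and S2 in turn carries O4. The cyanomethyl member starts from `C/[C:5](CC#N)=[S+:2]\[O-:4]`, with the methyl group still on C5 and a cyanomethyl group in the place of the isopropyl group. Both meet the same partner, `N#C[C:1]#[C:8]C#N`, whose triple bond joins C1 and C8, each with a cyano group on it. Two bonds form, C5-C1 and O4-C8, and a ring of five atoms closes from C5, S2, O4, C8 and C1. C5-S2 drops to a single bond, and C1-C8 goes from triple to double as drawn. The group that varies stands directly on C5, an atom that gains a bond.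

Here is what one would expect from the structures alone. The forecaster reasoned that the cyano group one carbon from C5 would drain electron density from that carbon. It reasoned that this would weaken the interaction with the electron-poor alkyne and raise the barrier. The forecaster thought the isopropyl group would be a mild donor. It expected some cost from that branched group at the forming bond. The forecaster judged the electronic effect to be the stronger one. It expected the isopropyl member to have the lower barrier, and it expected that cost to keep the gap in check. It guessed a figure for that gap.

Unless something else is named, an energy here is an electronic energy at ωB97M-V/def2-TZVP on geometries from B3LYP-D3(BJ)/def2-SVP in the gas phase, and a barrier is counted from the separated molecules. The blind forecast that the isopropyl member would have the lower barrier holds: the barrier in electronic energy above the separated molecules at ωB97M-V/def2-TZVP//B3LYP-D3(BJ)/def2-SVP in the gas phase for the cyanomethyl member, 19.3 kcal/mol, is higher than that for the isopropyl member, 16.9 kcal/mol. On the size of the gap, the blind forecast of 2.0 kcal/mol for the gap by which the isopropyl member would lie below the other, both barriers taken in electronic energy above the separated molecules at ωB97M-V/def2-TZVP//B3LYP-D3(BJ)/def2-SVP in the gas phase, came out 0.4 kcal/mol too small, which counts as a hit. From member to member, the barrier in electronic energy above the separated molecules at ωB97M-V/def2-TZVP//B3LYP-D3(BJ)/def2-SVP in the gas phase of the isopropyl member lies 2.4 kcal/mol below that of the cyanomethyl member.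

Now look at each transition state, one bond at a time. The group stands on C5. The bond to ask about next is C5-C1. C5-C1 at the transition state of the isopropyl member, 2.54 Å, is longer than that bond at the transition state of the cyanomethyl member, 2.44 Å. The other new bond, O4-C8, closes the ring. O4-C8 at the transition state of the isopropyl member, 1.81 Å, is shorter than that bond at the transition state of the cyanomethyl member, 1.87 Å.

How far has each bond come? The bond orders are of Wiberg's kind, in the IAO basis, at B3LYP-D3(BJ)/def2-SVP. Across the pair, the two members are about the same in the share of its change in bond order that C5-C1 has made and the share of its change in bond order that O4-C8 has made, all at the transition state. The transition state is early in both members.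

Where does each step end? The reaction energy in electronic energy between the separate, relaxed molecules of the two sides at ωB97M-V/def2-TZVP//B3LYP-D3(BJ)/def2-SVP in the gas phase for the cyanomethyl member, -51.4 kcal/mol, and that for the isopropyl member, -52.2 kcal/mol, are about the same. For a second reading of the barriers, the barrier in electronic energy above the separated molecules at B3LYP-D3(BJ)/def2-SVP in the gas phase for the isopropyl member, 7.7 kcal/mol, is lower than that for the cyanomethyl member, 10.3 kcal/mol.

Does the C5-C1 distance at the transition state go along with the barrier in this pair?

In this pair the lower barrier in electronic energy above the separated molecules at ωB97M-V/def2-TZVP//B3LYP-D3(BJ)/def2-SVP in the gas phase goes with the longer C5-C1 distance at the transition state.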